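The bonds to make and break, read straight off the drawing: `CCC[C:9]1(CCC)[N:4]=[N:7][CH2:1][S:3]1>>CCC[C-:9](CCC)[S+:3]=[CH2:1].[N:4]#[N:7]`. As drawn, from left to right, this step is a loss of dinitrogen from a 2,5-dihydro-1,3,4-thiadiazole to a reactive thiocarbonyl ylide, which goes on to a thiirane in the Barton-Kellogg olefination. Two bonds break, C1-N7 and N4-C9, and no pair of atoms gets joined that was apart on the left. On the product side, C1-S3 rises to a double bond and N7-N4 rises to a triple bond. Left side, one molecule. The reactant is a neutral five-membered ring with one sulfur, two nitrogens and two carbons. Going round it: S3 is bonded to C1 and C9, C1 is a methylene bonded to N7, N7 is double-bonded to N4, and N4 is bonded to C9. The four bonds at C9 go to S3, N4 and two propyl chains. Right side, two molecules. One is dinitrogen, made of N4 and N7 alone. The other is an open chain: the methylene C1 is double-bonded to S3, and S3 is singly bonded to C9. Formal charges appear in this molecule, positive on S3 and negative on C9. C9 has three bonds as drawn, to S3 and the two propyl chains. One set of geometries, optimised at B3LYP-D3(BJ)/def2-SVP, serves both levels; each reaction energy is taken between the separate, relaxed molecules of the two sides; the comparison is of electronic energies in the gas phase. For this step the calculation gives a reaction energy of 9.3 kcal/mol at B3LYP/def2-SVP and of 13.9 kcal/mol at B3LYP-D3(BJ)/def2-SVP, a shift of +4.6 kcal/mol. Among the 31 steps counted for this class, the median shift is +5.2 kcal/mol, with eight of ten between +3.3 kcal/mol and +6.1 kcal/mol; this step, one of those counted, lies inside that span. On a further step of the class, the class's rule gives that step's reaction energy at B3LYP-D3(BJ)/def2-SVP as the one at B3LYP/def2-SVP plus 5.2 kcal/mol, usually to within 1.9 kcal/mol (how far that span reaches from its median); such a margin covers the move from one level to the other and says nothing of the error left at the second. Worked on this step, 9.3 kcal/mol plus 5.2 kcal/mol makes 14.5 kcal/mol, where B3LYP-D3(BJ)/def2-SVP gives 13.9 kcal/mol; the two values lie 0.6 kcal/mol apart, inside the margin.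

How often such an estimate holds was counted on some computed cases of the class; for further cases it may hold less often.

This step's reaction energy is better taken from ωB97M-V/def2-TZVP, which on the same geometries gives +8.0 kcal/mol.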